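`CC(C)(C)/[CH:6]=[CH:4]/C(=[OH+])/[CH:7]=[CH:8]/Cl`

A tert-butyl group sits on C6 and a chlorine atom on C8, and each of these two carbons also bears one hydrogen, in the reaction as drawn: `CC(C)(C)/[CH:6]=[CH:4]/C(=[OH+])/[CH:7]=[CH:8]/Cl>>CC(C)(C)[C@@H:6]1[CH+:4]C(O)=[CH:7][C@H:8]1Cl`.

As drawn, from left to right, this step is a Nazarov cyclisation.

What is the reactant? It is an open-chain cation, a protonated ketone with its formal positive charge drawn on oxygen. The carbonyl carbon carries no label. It holds the oxygen and two alkenyl arms, one through C4 and the other through C7. C4 and C7 each bear one hydrogen. Both double bonds, C6-C4 and C7-C8, are drawn trans.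

Which atoms meet? The chain runs from C6 through C4, the carbonyl carbon and C7 to C8. C6 and C8 stand at its two ends, and they are the carbons with the substituents.

Which bonds change? C6-C8 forms, and it is the one new bond between heavy atoms. C6-C4 drops to a single bond, and C7-C8 drops to a single bond. No bond is drawn as breaking, and all the hydrogens, the chlorine and the tert-butyl group stay on their carbons.

What is new in the product? The five carbons of the chain now make up a five-membered ring. C6 and C8 are ring stereocentres, each drawn with a defined configuration. The oxygen is a neutral hydroxyl group on a ring carbon that is double-bonded to C7. The formal positive charge is drawn on C4, the ring carbon on the other side of the hydroxyl-bearing carbon.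

Gas phase, electronic energies, barriers from the reactant at its lowest located minimum; the geometries come from B3LYP-D3(BJ)/def2-SVP. This step's barrier is 29.0 kcal/mol at B3LYP/def2-SVP and 25.3 kcal/mol at B3LYP-D3(BJ)/def2-SVP: it moves by -3.7 kcal/mol. In its class, 133 steps computed alike, the same change comes to -1.4 kcal/mol in the median and to between -2.2 kcal/mol and -0.6 kcal/mol in eight of ten: this step lies under the lower end of that span. A next step of this class computed alike: its barrier at B3LYP/def2-SVP plus the class's median, give or take 0.8 kcal/mol, is what to expect at B3LYP-D3(BJ)/def2-SVP: it held in eight of ten or more of these steps. For this step the sum is 27.6 kcal/mol and the barrier at B3LYP-D3(BJ)/def2-SVP 25.3 kcal/mol: 2.3 kcal/mol apart, outside the allowance; without the median added the miss is 3.7 kcal/mol; this step is itself among the 133 steps counted.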